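I read the drawing: `CC[C:1]1=[CH:9][C@H:8](C)[O:7][C:5](=O)[CH2:4]1>>CC[C:1](/[CH:9]=[CH:8]/C)=[CH2:4].O=[C:5]=[O:7]`. The ring on the left has six atoms. An ethyl group sits on C1. A methyl group sits on C8, next to O7. C5 carries the carbonyl oxygen. C4 is a methylene group between C5 and C1. C9 holds one hydrogen and is double-bonded to C1.

Now the changes. Two bonds must break: C4-C5 and C8-O7. C4-C1 rises to a double bond. C9-C8 rises to a double bond. O7-C5 rises to a double bond. C1-C9 drops to a single bond. So C5 leaves with both its oxygens, and a chain of four carbons stays behind, with the ethyl group on C1 and the methyl group on C8.

The step drawn here, read from left to right, is a retro-hetero-Diels-Alder loss of carbon dioxide from a 3,6-dihydro-2-pyranone to a diene.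

I take the one saddle point of this step. It was optimised at B3LYP-D3(BJ)/def2-SVP, and so were the minima on both sides. Every other level I look at is a single point on those same geometries. Two questions are open. How high is the barrier at each level? How far does each number differ from the one at the geometry's own level? The reaction energy gets the same treatment.

The level is B3LYP-D3(BJ)/def2-SVP in the gas phase and the energies are given in electronic energy, unless something else is named; a barrier is counted from the reactant at its lowest located minimum.

I begin where the geometries were found. The calculation gives a barrier in electronic energy above the reactant at its lowest located minimum at B3LYP-D3(BJ)/def2-SVP in the gas phase that comes to 33.2 kcal/mol. For the two sides it puts a 4.1 kcal/mol reaction energy in electronic energy between the separate, relaxed molecules of the two sides at B3LYP-D3(BJ)/def2-SVP in the gas phase.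

I turn to the first single point. Here the step has a barrier in electronic energy above the reactant at its lowest located minimum at B3LYP/6-31G(d)//B3LYP-D3(BJ)/def2-SVP in the gas phase that comes to 33.2 kcal/mol. Going from B3LYP-D3(BJ)/def2-SVP to B3LYP/6-31G(d)//B3LYP-D3(BJ)/def2-SVP, in electronic energy in the gas phase, moves the barrier, counted from the reactant at its lowest located minimum, by 0.1 kcal/mol, which counts as about the same. Between the two sides stands a 0.3 kcal/mol reaction energy in electronic energy between the separate, relaxed molecules of the two sides at B3LYP/6-31G(d)//B3LYP-D3(BJ)/def2-SVP in the gas phase.

Next come two levels that share a functional and differ in basis set. I open the pair. The step now carries a barrier in electronic energy above the reactant at its lowest located minimum at M06-2X/6-31G(d)//B3LYP-D3(BJ)/def2-SVP in the gas phase that comes to 42.1 kcal/mol. Going from B3LYP-D3(BJ)/def2-SVP to M06-2X/6-31G(d)//B3LYP-D3(BJ)/def2-SVP, in electronic energy in the gas phase, raises the barrier, counted from the reactant at its lowest located minimum, by 8.9 kcal/mol. The two sides come with a 9.5 kcal/mol reaction energy in electronic energy between the separate, relaxed molecules of the two sides at M06-2X/6-31G(d)//B3LYP-D3(BJ)/def2-SVP in the gas phase.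

I close the pair. The same saddle point comes out with a barrier in electronic energy above the reactant at its lowest located minimum at M06-2X/6-311+G(d,p)//B3LYP-D3(BJ)/def2-SVP in the gas phase that comes to 39.0 kcal/mol. Going from B3LYP-D3(BJ)/def2-SVP to M06-2X/6-311+G(d,p)//B3LYP-D3(BJ)/def2-SVP, in electronic energy in the gas phase, raises the barrier, counted from the reactant at its lowest located minimum, by 5.8 kcal/mol. For the two sides I read a 4.1 kcal/mol reaction energy in electronic energy between the separate, relaxed molecules of the two sides at M06-2X/6-311+G(d,p)//B3LYP-D3(BJ)/def2-SVP in the gas phase.

One level remains. The step shows a barrier in electronic energy above the reactant at its lowest located minimum at ωB97X-D/def2-SVP//B3LYP-D3(BJ)/def2-SVP in the gas phase that comes to 40.4 kcal/mol. Going from B3LYP-D3(BJ)/def2-SVP to ωB97X-D/def2-SVP//B3LYP-D3(BJ)/def2-SVP, in electronic energy in the gas phase, raises the barrier, counted from the reactant at its lowest located minimum, by 7.2 kcal/mol. The last entry for the two sides is an 8.0 kcal/mol reaction energy in electronic energy between the separate, relaxed molecules of the two sides at ωB97X-D/def2-SVP//B3LYP-D3(BJ)/def2-SVP in the gas phase.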